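In `CS[C:1]([O:8][C@@H:5](CC(F)F)[CH2:3]C)=[S:6]`, C1 is a thiocarbonyl carbon: it carries the doubly bonded sulfur S6, a methylsulfanyl group and the oxygen O8. O8 links C1 to C5, and C5 carries a hydrogen, a methylene group that ends in a difluoromethyl group, and C3. C3 in turn carries a methyl group and, among its hydrogens, the named H3. The product side consists of the alkene `C/[CH:3]=[CH:5]\CC(F)F` and the sulfur compound `CS[C:1](=[O:8])[SH:6]`. The step drawn here, read from left to right, is a Chugaev elimination.

Read across the arrow, H3 passes from C3 to S6: H3-S6 forms and H3-C3 breaks. C5-O8 breaks as well, which parts the oxygen and sulfur fragment from the carbon chain. C3-C5 rises to a double bond, drawn cis, with the methyl group on C3 and the methylene group on C5 as its substituents. In the other fragment, O8-C1 rises to a double bond and C1-S6 drops to a single bond, and C1 ends up as a carbonyl carbon bearing two sulfur atoms. C5 is a stereocentre as drawn in the reactant and is none in the alkene. At the transition state, H3, C3, C5, O8, C1 and S6 form a ring of six atoms.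

The two levels differ in how the energy is computed, not in the structures: the geometries are those of B3LYP-D3(BJ)/def2-SVP; each reaction energy is taken between the separate, relaxed molecules of the two sides; electronic energies in the gas phase are used throughout. The reaction energy of this step is 17.4 kcal/mol at B3LYP-D3(BJ)/def2-SVP, 11.4 kcal/mol at B3LYP-D3(BJ)/def2-TZVP; that is a shift of -6.0 kcal/mol. Within the class, over 224 counted steps, the same change of level shifts the reaction energy by -6.0 kcal/mol in the median, by -7.4 kcal/mol to -5.0 kcal/mol in eight of ten; this step, one of those counted, lies inside that span. As to a further step of the class, its reaction energy at B3LYP-D3(BJ)/def2-SVP less 6.0 kcal/mol stands for the one at B3LYP-D3(BJ)/def2-TZVP, with a margin of 1.4 kcal/mol (how far that span reaches from its median); what the margin covers is the shift's spread among the counted steps, not the error of either level. On this step 17.4 kcal/mol less 6.0 kcal/mol gives 11.4 kcal/mol, which is the value computed at B3LYP-D3(BJ)/def2-TZVP to the tenth; the rule aside, 6.0 kcal/mol separates the value at B3LYP-D3(BJ)/def2-SVP from the value at B3LYP-D3(BJ)/def2-TZVP.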